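`C[C@@:6]1(c2ccc([N+](=O)[O-])cc2)[CH:9]=[CH:1][CH2:7][S:2]1(=O)=O`

C6 is a ring carbon with no hydrogen: it carries a methyl group and a para-nitrophenyl group, and its two ring bonds run to S2 and to C9. S2 carries two doubly bonded oxygen atoms and stands between C6 and C7, and C7 is a plain methylene group. C9 and C1 share the one double bond of the ring, and each bears one hydrogen. C9 is the neighbour of C6, and C1 is the neighbour of C7. S2, C6, C9, C1 and C7 make up a five-membered ring. The two carbons bonded to S2 are therefore unlike: one is a quaternary stereocentre, the other a methylene group. The step as drawn is `C[C@@:6]1(c2ccc([N+](=O)[O-])cc2)[CH:9]=[CH:1][CH2:7][S:2]1(=O)=O>>C/[C:6](c1ccc([N+](=O)[O-])cc1)=[CH:9]/[CH:1]=[CH2:7].O=[S:2]=O`.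

Reading the two sides against each other, S2 leaves the ring with its two oxygen atoms as sulfur dioxide, `O=[S:2]=O`. C6-S2 and C7-S2 both break in this one step, while the four remaining ring carbons stay joined in a chain from C6 through C9 and C1 to C7. Along that chain the bonding changes place: C6-C9 rises to a double bond, C1-C7 rises to a double bond, and C9-C1 drops to a single bond. The organic product is the diene `[CH2:7]=[CH:1]/[CH:9]=[C:6](/C)c1ccc([N+](=O)[O-])cc1`, with the methyl and nitrophenyl groups on its C6 end and an unsubstituted methylene group at its C7 end. C6 is a stereocentre in the ring and an alkene carbon in the diene, where the methyl group and C1 stand on opposite sides of the C6-C9 double bond. How high is the saddle point that links this ring to the two fragments?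

No structure was relaxed in a solvent: each number there rests on single points at the gas-phase geometries and is set against the gas phase; energies are electronic, at B3LYP-D3(BJ)/def2-SVP, the barrier counted from the minimum at the reactant end of the path; 0.5 kcal/mol or less counts as about the same. For this step the calculation finds a barrier of 18.0 kcal/mol in the gas phase. In acetonitrile the conductor-like model raises the barrier by 1.2 kcal/mol and SMD raises it by 1.2 kcal/mol. In toluene the conductor-like model raises the barrier by 0.7 kcal/mol and SMD raises it by 0.5 kcal/mol: the second counts as about the same as in the gas phase. In the conductor-like model the barrier comes out about the same in acetonitrile and in toluene: 0.5 kcal/mol apart. The nitro group lies at the para position of the aryl ring on C6, outside the set of bonds that change. The charges are IAO charges. The labelled atoms are the ring atoms C6, C9, C1, C7 and S2 as drawn: C6-S2 and C7-S2 break, C6-C9 and C1-C7 rise to double bonds, and C9-C1 drops to a single bond. At the transition state the labelled atoms bear 0.61 e less charge, signs aside, than at the reactant end of the path. In every 100 steps computed alike whose labelled atoms bear over 0.10 e less charge, signs aside, at the transition state, acetonitrile in the conductor-like model lowers the barrier in 31, raises it in 31 and leaves it about the same in 38: this step belongs to the 31 with the higher barrier; in SMD acetonitrile raises this step's barrier. B3LYP-D3(BJ)/def2-SVP puts this step's gas-phase barrier too low: on the same geometries ωB97M-V/def2-TZVP gives 32.1 kcal/mol.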